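`C[C:3]#[N+:5][CH2-:7].COC(=O)[C:1]#[N:6]`

The bonds at stake are C3-C1, C7-N6, C1-N6 and C7-N5, and all four can be found in the reaction as drawn: `C[C:3]#[N+:5][CH2-:7].COC(=O)[C:1]#[N:6]>>COC(=O)[C:1]1=[N:6][CH2:7][N:5]=[C:3]1C`. As drawn, from left to right, this step is a 1,3-dipolar cycloaddition of a nitrile ylide to a nitrile.

What are the two molecules that meet? One is the nitrile ylide `[CH2-:7][N+:5]#[C:3]C`. Its reacting chain runs C3, N5, C7: C3 is triple-bonded to N5, N5 bears a formal positive charge, and C7, a methylene end, bears a formal negative charge. The other is the nitrile `COC(=O)[C:1]#[N:6]`. In it C1 is triple-bonded to N6, and C1 is also bonded to the carbonyl carbon of a methyl ester group.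

Which bonds change, as drawn? Two bonds form, and no bond breaks. C3-C1 is a new bond between the carbon of the ylide and the carbon of the nitrile. C7-N6 is a new bond between the methylene end of the ylide and the nitrogen of the nitrile. C1-N6 drops to a double bond. C7-N5 is drawn as a single bond on both sides of the arrow.

What do these changes build? The product `COC(=O)[C:1]1=[N:6][CH2:7][N:5]=[C:3]1C` is a five-membered ring. Its ring atoms run C1, N6, C7, N5, C3 and back to C1. N6 is double-bonded to C1, and N5 is double-bonded to C3. C7 stands between the two nitrogens, and the product is drawn with no formal charges.

What does this step bear at its reacting atoms? C1 bears the ester group, C3 bears a methyl group, and C7 bears two hydrogens. N5 and N6 bear no group at all. In the product the ester group and the methyl group stand on neighbouring ring carbons, N6 is the ring neighbour of the carbon with the ester group, and N5 is the ring neighbour of the carbon with the methyl group.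

How far a bond has come means the share that it has made of its change in Wiberg bond order between the path's two ends; energies are electronic, at B3LYP-D3(BJ)/def2-SVP, in the gas phase, counted from the complex of the two partners. The step has a barrier of 6.2 kcal/mol and a reaction energy of -59.6 kcal/mol. At the saddle point C3-C1 measures 2.24 Å (bond order 0.25) and C7-N6 measures 2.43 Å (bond order 0.21). The 32 steps of its class, computed alike, have a median of 23% for how far the two forming bonds have come at the saddle point, and eight of ten lie between 18% and 24%; here it is 22% on the mean: this step lies inside that span. Cut in two at their median reaction energy, -57.0 kcal/mol, these steps part so: the more downhill half has its saddle points at a median of 22%, the other half at 24%: in this class the bonds have come less far at the saddle points of the more downhill steps; this step is of the more downhill half. From class to class: of the 154 classes computed alike, the third whose median reaction energies are the most downhill (-108.0 kcal/mol to -35.0 kcal/mol) has its classes' saddle points at a median of 26%, the middle third 39%, the third at the uphill end (-10.0 kcal/mol to +38.3 kcal/mol) 51%; this step's class, at -57.0 kcal/mol, is of the first third; for related steps textbooks know this direction, the more downhill the earlier the saddle point, as the Hammond postulate. Within 5 points of the median of this step's class: there lie eight of ten or more of its steps, and so much a next step of the class has to allow for; less far the more downhill that next step is.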